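`C[N+:5](C)([O-:7])[C:9]1(C2OCCO2)CC[CH2:3]1`

Bonds to settle: H3-O7 forms, H3-C3 breaks and C9-N5 breaks, in this reaction as drawn: `C[N+:5](C)([O-:7])[C:9]1(C2OCCO2)CC[CH2:3]1>>C[N:5](C)[OH:7].C1COC([C:9]2=[CH:3]CC2)O1`. As drawn, from left to right, this step is a Cope elimination. The reactant is an amine oxide on a cyclobutane ring. N5 carries two methyl groups and a formal positive charge, O7 is its oxide oxygen with a formal negative charge, and the fourth substituent on N5 is the ring carbon C9. C9 has no hydrogen: besides N5 and its two ring neighbours it bears a dioxolane ring, joined through the carbon between that ring's two oxygens. C3 is one of those ring neighbours, a methylene carbon, and H3 is one of its two hydrogens. Along the drawn bonds, the path from H3 to O7 runs over C3, C9 and N5. Two molecules make up the product side: `C[N:5](C)[OH:7]` and `[CH:3]1=[C:9](C2OCCO2)CC1`. In the hydroxylamine, O7 now bears the former H3 and N5 is neutral. In the cyclobutene, C3-C9 rises to a double bond, and C3 bears one hydrogen. Both barriers are electronic energies in the gas phase, counted from the reactant at its lowest located minimum, on geometries from B3LYP-D3(BJ)/def2-SVP. From B3LYP-D3(BJ)/def2-SVP to B3LYP-D3(BJ)/def2-TZVP this step's barrier goes from 21.7 kcal/mol to 23.8 kcal/mol: by +2.1 kcal/mol. The class's own record, 81 steps computed alike: a median move of +2.8 kcal/mol, eight of ten from +1.5 kcal/mol to +3.7 kcal/mol: this step lies inside that span. Take the barrier at B3LYP-D3(BJ)/def2-SVP of a next step computed alike and add the median of its class; the barrier at B3LYP-D3(BJ)/def2-TZVP should lie within 1.3 kcal/mol of that: of the steps counted, eight of ten or more bear that out. This step's own barriers, 21.7 kcal/mol at B3LYP-D3(BJ)/def2-SVP and 23.8 kcal/mol at B3LYP-D3(BJ)/def2-TZVP, differ by 2.1 kcal/mol; adding the median gives 24.5 kcal/mol and leaves 0.7 kcal/mol: within the allowance. This step is itself among the 81 steps counted. On the same geometries the more reliable ωB97M-V/def2-TZVP gives this step a barrier of 30.9 kcal/mol.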